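Look at the drawing of `CC([C:3](C)=[O:6])[CH2:2]N`: the amino group sits on C2, and C3 is a ketone carbon with a methyl group and O6 on it. Between C2 and C3 stands one further carbon, which carries a methyl group and a hydrogen of its own. Written out with its labels, the reaction is `CC([C:3](C)=[O:6])[CH2:2]N>>CC1[C:3](C)([OH:6])[CH:2]1N`. The steps of its class are taken from two public data sets and computed anew: those in which the same pattern of bonds between the same elements forms, breaks and changes in order.

The starting material is an open-chain amino ketone, a neutral molecule with no partner drawn beside it. C2 is a methylene carbon: besides the nitrogen and the middle carbon it holds two hydrogens, and one of these is H2. C2 and C3 share the middle carbon as a neighbour, and in the reactant they have no bond to each other. O6 carries no hydrogen, and the reactant has no hydroxyl group anywhere.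

Four bonds change in this step. C2-H2 breaks, and H2 ends up on oxygen, where O6-H2 is a new bond. C2-C3 is a new bond too, joining the carbon that gives up H2 to the ketone carbon. C3-O6 drops to a single bond. At the saddle point the reacting atoms C2, C3, O6 and H2 form a ring of four atoms. The nitrogen, the two methyl groups and the hydrogen on the middle carbon stay where they are drawn.

What is new in `CC1[CH:2](N)[C:3]1(C)[OH:6]` is a cyclopropane ring of three carbons, made up of C2, C3 and the middle carbon. C3 now bears a hydroxyl group next to its methyl group, and C2 bears the amino group and one hydrogen.

On geometries from B3LYP-D3(BJ)/def2-SVP throughout: electronic energies in the gas phase, with barriers from the minimum at the reactant end of the path. This step's barrier reads 86.4 kcal/mol at M06-2X/def2-TZVP and 87.9 kcal/mol at ωB97M-V/def2-TZVP, a move by +1.5 kcal/mol. That move has a median of -0.4 kcal/mol in its class (95 steps computed alike) and runs from -1.8 kcal/mol to +0.6 kcal/mol in eight of ten: this step lies over the upper end of that span. The class's median move, -0.4 kcal/mol, is small: what counts on a next step of this class computed alike is the allowance: the barrier at M06-2X/def2-TZVP with the median added came within 1.4 kcal/mol of the barrier at ωB97M-V/def2-TZVP in eight of ten or more of these steps. For this step the sum is 86.0 kcal/mol and the barrier at ωB97M-V/def2-TZVP 87.9 kcal/mol: 1.9 kcal/mol apart, outside the allowance; without the median added the miss is 1.5 kcal/mol; this step is one of the 95 steps counted.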